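`FC(F)(F)c1cccc(-c2cc[n:1]cc2)c1.[CH2:2]1[O:6][O:8]1`

Bonds to settle on this step: N1-O6 has to form, O6-O8 and O6-C2 have to break. The reaction as drawn is `FC(F)(F)c1cccc(-c2cc[n:1]cc2)c1.[CH2:2]1[O:6][O:8]1>>FC(F)(F)c1cccc(-c2cc[n+:1]([O-:6])cc2)c1.[CH2:2]=[O:8]`. The step drawn here, read from left to right, is an oxidation of a pyridine at nitrogen to its N-oxide by a dioxirane. The pyridine ring holds N1 as its one nitrogen, bonded to two ring carbons, with no formal charge and no substituent. The ring carbon across from N1 bears a phenyl ring through a single carbon-carbon bond. That phenyl ring has a trifluoromethyl group meta to the link between the two rings. The other molecule is the parent dioxirane, a three-membered ring of C2, O6 and O8. C2 is a methylene carbon: two hydrogens plus its bonds to both oxygens. O6 and O8 are bonded to each other, and each carries no formal charge and nothing beyond its two ring bonds. O6 is the oxygen that changes partners: it gives up O6-O8 and O6-C2 and ends on N1 alone. With O6 gone, O8-C2 rises to a double bond, and the fragment of C2 and O8 with its two hydrogens is formaldehyde. New in the N-oxide are the single bond N1-O6, a formal plus charge on N1 and a formal minus charge on O6. Gas phase, electronic energies, barriers from the separated molecules; the geometries come from B3LYP-D3(BJ)/def2-SVP. At M06-2X/def2-TZVP this step's barrier is 24.7 kcal/mol, at ωB97M-V/def2-TZVP 21.2 kcal/mol: a move by -3.5 kcal/mol. The moves of 33 steps computed alike in its class have the median -3.4 kcal/mol; eight of ten are found in the span from -3.6 kcal/mol to -3.2 kcal/mol: this step lies inside that span. For a next step of this class computed alike, add the class's median to its barrier at M06-2X/def2-TZVP and allow 0.2 kcal/mol either way for the barrier at ωB97M-V/def2-TZVP: the sum lay that near in eight of ten or more of the steps counted. By themselves this step's two barriers differ by 3.5 kcal/mol; the sum with the median, 21.3 kcal/mol, is 0.1 kcal/mol off, within the allowance. This step does not belong to the 33 steps counted.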